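`C[C:8]([CH3:6])=[CH:5][CH-:7][N+:4]#[C:9]c1ccc(Cl)cc1>>C[C:8](=[CH2:6])/[CH:5]=[CH:7]\[N:4]=[CH:9]\c1ccc(Cl)cc1`

`C[C:8]([CH3:6])=[CH:5][CH-:7][N+:4]#[C:9]C#N>>C[C:8](=[CH2:6])/[CH:5]=[CH:7]\[N:4]=[CH:9]\C#N`

Taken from left to right as drawn, each of the two reactions is a [1,6] shift of hydrogen from a methyl group, cis to the dipole on the far carbon of the vinyl group, to the nitrile carbon of a C-vinyl nitrile ylide, giving a 2-azatriene.

Same in both: the labelled chain C6, C8, C5, C7, N4, C9, and every bond change along it. Left-hand side, for each member: the ylide. C8 carries two methyl groups, and C6 is the carbon of one of them, bearing H6. C8 is double-bonded to C5. C7 has a formal negative charge, N4 a formal positive charge, and C9 is the nitrile carbon. Right-hand side, for each member: the neutral product, with a carbon-nitrogen double bond where the nitrile triple bond stood.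

Bond changes, told once for both: H6-C9 is the new bond, and H6-C6 is lost. C6-C8 rises to a double bond, C5-C7 rises to a double bond, and C8-C5 drops to a single bond.

The one group that changes is the substituent on C9: a 4-chlorophenyl ring in the 4-chlorophenyl member, a cyano group in the cyano member. On both sides it sits directly on C9, an atom whose bonds change. On the right-hand side H6 is its neighbour on C9. From C9 the chain reads N4, C7, C5, C8, C6, so C6 stands five bonds away from the carbon bearing the group.

Two reaction energies within 1.0 kcal/mol of each other are too close to call; otherwise the more negative one is named as the lower; what is compared throughout is the electronic reaction energy in the gas phase; the same structures, those optimised at B3LYP-D3(BJ)/def2-SVP, are used at both levels; right-hand side less left-hand side, taken between the reactant and the product, each at its lowest located minimum: that is either member's reaction energy.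

At B3LYP-D3(BJ)/def2-SVP, -24.9 kcal/mol is computed as the reaction energy of the 4-chlorophenyl member, -21.4 kcal/mol as that of the cyano member; the difference comes to 3.5 kcal/mol, and the lower value belongs to the 4-chlorophenyl member.

Taken at ωB97M-V/def2-TZVP, the reaction energy is -27.6 kcal/mol in the 4-chlorophenyl member's case and -24.8 kcal/mol in the cyano member's, so that the 4-chlorophenyl member lies 2.8 kcal/mol lower.

The difference, the cyano member's reaction energy less the 4-chlorophenyl member's, is what a formal exchange would cost or give: the cyano member's reaction forwards together with the 4-chlorophenyl member's backwards.

The 4-chlorophenyl member's reaction energy shifts by -2.7 kcal/mol between B3LYP-D3(BJ)/def2-SVP and ωB97M-V/def2-TZVP; the cyano member's shifts by -3.4 kcal/mol; the difference between the two changes by 0.7 kcal/mol, from +3.5 kcal/mol to +2.8 kcal/mol.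

The count for this class covers 123 pairs built from 113 reactions: the median shift of a reaction energy is 3.7 kcal/mol in size, the median change of a difference 0.7 kcal/mol; eight in ten differences change by 1.2 kcal/mol or less; a lower member is named at B3LYP-D3(BJ)/def2-SVP in 88 pairs; at ωB97M-V/def2-TZVP that member stays lower in 69, gives way in none, and the call is too close in 19; this pair is one of the pairs counted for the class.

Looking ahead to the next pair of this class, take the difference as it stands at B3LYP-D3(BJ)/def2-SVP and use that value at ωB97M-V/def2-TZVP: eight pairs out of ten stay within 1.2 kcal/mol; the ranking is kept in 69 of 88 ranked pairs; single reaction energies are shifted at least twice as much, 3.7 kcal/mol against 0.7 kcal/mol in the median; agreement between the two settings is counted; the accuracy of either level is a separate matter.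

For this pair the rule is off by 0.7 kcal/mol, a miss within the 1.2 kcal/mol that covers eight pairs in ten; the 4-chlorophenyl member stays the lower member, at B3LYP-D3(BJ)/def2-SVP and at ωB97M-V/def2-TZVP.

How often such an estimate holds was counted on some computed cases of the class; for further cases it may hold less often.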